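I read the bonds to make and break straight off the drawing: `COc1cccc([C:5]2=[CH:4][C:7](=O)[C@@H:1]2C)c1>>COc1cccc(/[C:5]([CH:4]=[C:7]=O)=[CH:1]/C)c1`. C7-C1 breaks. That is the one bond lost, and the drawing forms no new one. C7-C4 rises to a double bond. C5-C1 rises to a double bond. C4-C5 drops to a single bond.

Now the substituents. C1 carries the methyl group and a hydrogen. C5 carries the aryl ring with its methoxy group. C4 carries a hydrogen. C7 keeps its oxygen and ends with two double bonds, one to that oxygen and one to C4. The drawn reactant holds a four-membered ring, and the drawn product holds an open chain in its place.

As drawn, from left to right, this step is an electrocyclic ring opening of a cyclobutenone to a vinylketene.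

That much I can read from the structures. The rest I put as questions. How high is the barrier? How far does that number move when I keep the geometries and change the level? How far does it move when a solvent enters? Where does the step end in energy?

I fix the convention before any number: barriers are counted from the reactant at its lowest located minimum; unless something else is named they are given in electronic energy, in the gas phase, at ωB97M-V/def2-TZVP//B3LYP-D3(BJ)/def2-SVP. For the opening of this ring, the calculation arrives at a barrier of 31.8 kcal/mol at ωB97M-V/def2-TZVP//B3LYP-D3(BJ)/def2-SVP in the gas phase, in electronic energy, above the reactant at its lowest located minimum.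

Next I hold the geometries still and swap only the method for the energy. The barrier in electronic energy above the reactant at its lowest located minimum in the gas phase, always with the saddle point and the minima on both sides as optimised at B3LYP-D3(BJ)/def2-SVP, comes to 28.9 kcal/mol at B3LYP-D3(BJ)/def2-SVP, 27.7 kcal/mol at B3LYP-D3(BJ)/def2-TZVP, 31.3 kcal/mol at M06-2X/6-311+G(d,p), 31.0 kcal/mol at M06-2X/def2-TZVP and 31.8 kcal/mol at ωB97M-V/def2-TZVP.

Five numbers now stand on one saddle point. I measure three of them against the level that made the geometry. A change of basis alone comes up for me here. With B3LYP-D3(BJ)/def2-SVP as the reference, B3LYP-D3(BJ)/def2-TZVP//B3LYP-D3(BJ)/def2-SVP gives a barrier, counted from the reactant at its lowest located minimum, that is 1.2 kcal/mol lower, in electronic energy in the gas phase.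

Now I change the functional. With B3LYP-D3(BJ)/def2-SVP as the reference, M06-2X/6-311+G(d,p)//B3LYP-D3(BJ)/def2-SVP gives a barrier, counted from the reactant at its lowest located minimum, that is 2.4 kcal/mol higher, in electronic energy in the gas phase.

I keep that functional and change its basis. With B3LYP-D3(BJ)/def2-SVP as the reference, M06-2X/def2-TZVP//B3LYP-D3(BJ)/def2-SVP gives a barrier, counted from the reactant at its lowest located minimum, that is 2.1 kcal/mol higher, in electronic energy in the gas phase.

The medium is my last variation. Two solvents remain, each under two continuum models. I begin with the first model of the first solvent: the barrier, counted from the reactant at its lowest located minimum, rises by 1.1 kcal/mol on the way from the gas phase into a conductor-like polarizable continuum model of toluene, at B3LYP-D3(BJ)/def2-SVP, in electronic energy. I turn to its second model: the barrier, counted from the reactant at its lowest located minimum, rises by 1.3 kcal/mol on the way from the gas phase into the SMD (solvation model based on density) continuum model of toluene, at B3LYP-D3(BJ)/def2-SVP, in electronic energy.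

Then I take the other solvent. Its first model comes here: the barrier, counted from the reactant at its lowest located minimum, rises by 2.0 kcal/mol on the way from the gas phase into a conductor-like polarizable continuum model of acetonitrile, at B3LYP-D3(BJ)/def2-SVP, in electronic energy. Its second model completes the series: the barrier, counted from the reactant at its lowest located minimum, rises by 2.2 kcal/mol on the way from the gas phase into the SMD (solvation model based on density) continuum model of acetonitrile, at B3LYP-D3(BJ)/def2-SVP, in electronic energy.

One question is left. The step leads to `C/C=C(\C=C=O)c1cccc(OC)c1`.

The path shows a 1.4 kcal/mol reaction energy at B3LYP-D3(BJ)/def2-SVP in the gas phase, in electronic energy, between the minima at the two ends of the path.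

It closes on a 2.2 kcal/mol reaction energy at ωB97M-V/def2-TZVP//B3LYP-D3(BJ)/def2-SVP in the gas phase, in electronic energy, between the minima at the two ends of the path.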